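We begin at the reactant end of the path, with the structure on the board: `C[N+:3](C)([CH2:6][C:5](Cl)=[CH2:7])[O-:8]`. N3 carries a formal positive charge and four substituents: two methyl groups, O8 with its formal negative charge, and the methylene carbon C6. From C6 the chain runs on to C5, which bears the chlorine, and C5 is double-bonded to the terminal methylene carbon C7. Let us write the whole step underneath: `C[N+:3](C)([CH2:6][C:5](Cl)=[CH2:7])[O-:8]>>C[N:3](C)[O:8][CH2:7][C:5](Cl)=[CH2:6]`.

As drawn, from left to right, this step is a [2,3]-Meisenheimer rearrangement of an allylic amine oxide.

Reading across the arrow, we compare atom by atom. On the right-hand side O8 is bonded to N3 and to C7, N3 is neutral and keeps its two methyl groups, and C6 has become the terminal methylene carbon. The chlorine stays on C5. So C7-O8 forms and C6-N3 breaks. In the drawing, C5-C6 rises to a double bond and C7-C5 drops to a single bond. The two ends of the three-carbon chain, C6 and C7, trade places as points of attachment.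

Three things are open for us: where the transition state lies, how high it stands, and how C7-O8 and C6-N3 share out their change. We fix our terms now. What follows is electronic energy at B3LYP-D3(BJ)/def2-SVP in the gas phase, with each barrier counted from the minimum at the reactant end of the path, wherever nothing else is named. Bond orders are Wiberg bond orders in the IAO basis.

We walk from the reactant end toward the product end, keeping our eyes on C7, O8, C6 and N3. Where does the transition state lie? The transition state comes at 48% of the stretch of the path in which the bonds change. And how high does it stand? In the calculation the climb comes out as a barrier of 10.6 kcal/mol at B3LYP-D3(BJ)/def2-SVP in the gas phase, in electronic energy, above the minimum at the reactant end of the path. Beside it the calculation has a barrier of 21.6 kcal/mol at ωB97M-V/def2-TZVP//B3LYP-D3(BJ)/def2-SVP in the gas phase, in electronic energy, above the minimum at the reactant end of the path.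

Now we read the distance from O8 to C7 and the distance from N3 to C6. Once 50% of the stretch of the path in which the bonds change lies behind, the electronic energy at B3LYP-D3(BJ)/def2-SVP in the gas phase has come to 10.5 kcal/mol above the minimum at the reactant end of the path; C7-O8 measures 2.13 Å (bond order 0.34), C6-N3 measures 2.19 Å (0.33).

How far have C7-O8 and C6-N3 come at the transition state? At the transition state the two forming and breaking bonds stand, on average, at 46% of their change in bond order; under 40% counts as early and over 60% as late, so it is central; the per cent of the stretch measures something else, the place on the way. Which of the two is further along there? At the transition state, C6-N3 is further along than C7-O8. Where does each bond reach the midpoint of its change? C6-N3 is half changed at 38% of the stretch of the path in which the bonds change, and C7-O8 is half changed at 62% of that stretch. Do the two bonds change together or one after the other? Along the path C7-O8 lags behind C6-N3. The path has a single stage.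

Then we return to C7-O8 and C6-N3 at our next stop on the path. Once 99% of the stretch of the path in which the bonds change lies behind, the electronic energy at B3LYP-D3(BJ)/def2-SVP in the gas phase has come to 4.7 kcal/mol below the minimum at the reactant end of the path; C7-O8 measures 1.47 Å (bond order 0.90), C6-N3 measures 2.62 Å (0.03).

From the point at 99% of that stretch the energy has 12.6 kcal/mol yet to fall to the minimum at the product end of the path. The calculation gives a reaction energy of -17.3 kcal/mol at B3LYP-D3(BJ)/def2-SVP in the gas phase, in electronic energy, between the minima at the two ends of the path.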